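How close can someone get to the barrier and the transition state of this step from the drawn structures alone?

Let us begin with what the forecaster could see, and what it could not. It had the structures, the bonds that change, the level and the medium, and it had no number of the calculation. The reaction as drawn is `COC(=O)[C:6]1=[CH:2][C@H:4]2[C@H](C)[C@@H](CO)[C@@H:5]1[O:3][C:1]2=O>>COC(=O)[C:6]1=[CH:5][C@H](CO)[C@@H](C)[CH:4]=[CH:2]1.O=[C:1]=[O:3]`. The step drawn here, read from left to right, is a retro-Diels-Alder loss of carbon dioxide from the bicyclic adduct of a 2-pyrone and an alkene.

Read the left side slowly. A six-membered carbon ring carries a two-atom lactone bridge. C1 is the lactone carbonyl carbon, and it is joined to C4 and to the ring oxygen O3. O3 in turn is joined to C5. C6 bears the ester group and a double bond to C2. The two remaining ring carbons, on the way from C4 to C5, carry a methyl and a hydroxymethyl group. Two bonds break, C4-C1 and C5-O3. Going over to the product side, C4-C2 rises to a double bond, C6-C5 rises to a double bond, O3-C1 gains double-bond character and C2-C6 drops to a single bond. The bridge leaves as carbon dioxide, and a cyclohexadiene ring stays behind.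

From these structures the forecaster reasoned that six electrons would move in a ring. It expected both bonds to stretch at once but unequally. The forecaster thought that the carbon-oxygen bond would start out as the shorter of the two. It argued that the developing carbonyl of the departing carbon dioxide should assist that cleavage. It expected the carbon-oxygen bond to stretch less in absolute terms than the carbon-carbon bond. The forecaster assumed that this extrusion would need heating. It reasoned that the ester group on C6 would pull the barrier down a little. The forecaster judged that the product side would lie strongly downhill. It pictured the new pi system forming while the two bonds were partly broken. It concluded that the transition state should sit centrally.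

Now the calculation, one item at a time, and the energy comes first. For the energies, the level is ωB97M-V/def2-TZVP//B3LYP-D3(BJ)/def2-SVP in the gas phase and the energies are given in free energy (harmonic, 1 atm), unless something else is named; a barrier is counted from the reactant at its lowest located minimum. For this step the calculation gives a 36.6 kcal/mol barrier in free energy (harmonic, 1 atm) above the reactant at its lowest located minimum at ωB97M-V/def2-TZVP//B3LYP-D3(BJ)/def2-SVP in the gas phase. The blind forecast of 30.0 kcal/mol for the barrier in free energy (harmonic, 1 atm) above the reactant at its lowest located minimum at ωB97M-V/def2-TZVP//B3LYP-D3(BJ)/def2-SVP in the gas phase lies 6.6 kcal/mol under the calculated value. Beside that climb stands a reaction energy in free energy (harmonic, 1 atm) between the separate, relaxed molecules of the two sides at ωB97M-V/def2-TZVP//B3LYP-D3(BJ)/def2-SVP in the gas phase that comes to -15.2 kcal/mol.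

The optimised transition state has a single imaginary frequency of 526i cm-1. Turn next to the carbon-carbon bond. The computed path runs from a C4-C1 distance of 1.53 Å at the reactant end of the path to a C4-C1 distance of 1.83 Å at the transition state. The forecast of 2.20 Å for C4-C1 is 0.37 Å longer than the calculated value. The carbon-oxygen bond is the next one to look at. Its two optimised geometries have a C5-O3 distance of 1.45 Å at the reactant end of the path and a C5-O3 distance of 2.15 Å at the transition state. The forecast of 2.03 Å for C5-O3 is 0.12 Å shorter than the calculated value and counts as a hit. But the guess that the carbon-oxygen bond would stretch less than the carbon-carbon bond does not hold: C5-O3 has lengthened more than C4-C1.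

How far have the bonds come, then? Bond orders are Wiberg bond orders in the IAO basis and charges are IAO charges, at B3LYP-D3(BJ)/def2-SVP. The two breaking bonds show a bond order of 0.55 for C4-C1 at the transition state and a bond order of 0.28 for C5-O3. Around the carbon ring stand a bond order of 1.31 for C4-C2, a bond order of 1.38 for C6-C5 and a bond order of 1.37 for C2-C6. In the leaving bridge there is a bond order of 1.52 for O3-C1. On the bridge oxygen the calculation has O3 with a charge of -0.34 e at the reactant end of the path and O3 with a charge of -0.43 e at the transition state. On the carbonyl carbon of the bridge it has C1 with a charge of 0.51 e at the reactant end of the path and C1 with a charge of 0.53 e at the transition state.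

Of the stretching of the two breaking bonds in the imaginary mode, C4-C1 makes up 69%. The path has a single stage. C5-O3 is further along than C4-C1 at the transition state. In numbers, C5-O3 has covered 69% of the way to its product bond order at the transition state, and C4-C1 has covered 42% of the way to its product bond order. The two breaking bonds have made 55% of their change in bond order on average, with a synchronicity of 0.75 at the transition state. The blind forecast that the transition state would be central holds: the saddle point is central.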